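These two molecules can close a ring in four ways: what separates the four paths, and how high is each barrier?

Let us begin with the drawings, before any energy. One molecule is `Br[C:5](=[CH2:9])[CH:8]=[O:3]`. Bromine sits on C5, and C5 has two carbon neighbours: the terminal carbon C9, joined by a double bond, and the aldehyde carbon C8, which is double-bonded to the oxygen O3. That gives a chain of four atoms, O3, C8, C5 and C9, with a double bond at each end. The other molecule is `CCO[CH:4]=[CH2:1]`. Its ethoxy oxygen sits on C4, and C4 is double-bonded to the terminal carbon C1, which carries no substituent.

Now the fork. The ends of the chain can meet C1 and C4 in two ways. In paths 1 and 2, C9-C1 forms and O3-C4 forms. Their product is `CCO[C@H:4]1[CH2:1][CH2:9][C:5](Br)=[CH:8][O:3]1`, in which C4 carries both the ethoxy oxygen and the ring oxygen O3. In paths 3 and 4, C9-C4 forms and O3-C1 forms. Their product is `CCO[C@H:4]1[CH2:1][O:3][CH:8]=[C:5](Br)[CH2:9]1`, in which the ethoxy group stays on C4, with C4 bonded to C9 and O3 bonded to C1. The remaining changes are shared by all four paths: C5-C8 rises to a double bond, C9-C5 drops to a single bond, C8-O3 drops to a single bond, and C1-C4 drops to a single bond. Paths 1 and 2 make the same bonds and differ by name: path 1 is endo and path 2 is exo. Likewise, path 3 is endo and path 4 is exo. In each of them the reacting atoms form a ring of six atoms at the transition state.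

What would one expect from the structures alone? The forecaster reasoned that the carbonyl group and the bromine would drain the conjugated chain and make C9 its strongest electron-poor site. It reasoned that the ethoxy group on C4 would make the other molecule electron-rich and put its high-lying electron density mainly on C1. The forecaster expected that pairing C9 with C1 would give the best overlap and charge match. Paths 3 and 4 were thought to invert that match, and their barriers should sit clearly higher. Within each pair, the forecaster expected that the endo form would lie below the exo form. It reasoned that the ether oxygen lone pairs would make a helpful contact with C8 in the endo form. That would give the order path 1, path 2, path 3, path 4.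

Unless something else is named, an energy here is an electronic energy at ωB97M-V/def2-TZVP on geometries from B3LYP-D3(BJ)/def2-SVP in the gas phase, and a barrier is counted from the separated molecules. On the barriers: the blind forecast that the barriers would rise in the order path 1, path 2, path 3 and path 4 holds: in rising order of the barrier in electronic energy above the separated molecules at ωB97M-V/def2-TZVP//B3LYP-D3(BJ)/def2-SVP in the gas phase: path 1, 15.0 kcal/mol; path 2, 16.1 kcal/mol; path 3, 28.8 kcal/mol; path 4, 31.9 kcal/mol.

Next come the transition states, one path at a time. By bond order is meant the Wiberg bond order in the IAO basis, at B3LYP-D3(BJ)/def2-SVP. Take the endo form that joins C9 to C1, which shows lengths of 1.94 Å for C9-C1 and 2.62 Å for O3-C4 at the transition state of path 1. In terms of bond order, C9-C1 has covered 52% of the way to its product bond order, and O3-C4 has covered 13% of the way to its product bond order. At the transition state of path 1, C9-C1 is further along than O3-C4, and the transition state of path 1 is early.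

The exo form of that pairing shows lengths of 1.99 Å for C9-C1 and 2.50 Å for O3-C4 at the transition state of path 2. Here C9-C1 has covered 49% of the way to its product bond order, and O3-C4 has covered 15% of the way to its product bond order. At the transition state of path 2, C9-C1 is further along than O3-C4, and the transition state of path 2 is early.

Turn now to the endo form that joins C9 to C4, which has lengths of 2.08 Å for C9-C4 and 2.05 Å for O3-C1 at the transition state of path 3. In this structure C9-C4 has covered 46% of the way to its product bond order, and O3-C1 has covered 39% of the way to its product bond order. The transition state of path 3 is central.

The exo form of that pairing has lengths of 2.02 Å for C9-C4 and 2.06 Å for O3-C1 at the transition state of path 4. Here C9-C4 has covered 50% of the way to its product bond order, and O3-C1 has covered 39% of the way to its product bond order. The transition state of path 4 is central.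

Set the two forms that join C9 to C1 side by side: the barrier in electronic energy above the separated molecules at ωB97M-V/def2-TZVP//B3LYP-D3(BJ)/def2-SVP in the gas phase of path 2 lies 1.1 kcal/mol above that of path 1. Path 1 is favoured over path 2, of the paths computed. For the endo form that joins C9 to C4, the barrier in electronic energy above the separated molecules at ωB97M-V/def2-TZVP//B3LYP-D3(BJ)/def2-SVP in the gas phase of path 3 lies 13.8 kcal/mol above that of path 1. For the exo form of that pairing, the barrier in electronic energy above the separated molecules at ωB97M-V/def2-TZVP//B3LYP-D3(BJ)/def2-SVP in the gas phase of path 4 lies 16.9 kcal/mol above that of path 1.

Now the two products. In rising order of the reaction energy in electronic energy between the separate, relaxed molecules of the two sides at ωB97M-V/def2-TZVP//B3LYP-D3(BJ)/def2-SVP in the gas phase: path 1, -35.4 kcal/mol, and path 2, -35.4 kcal/mol, about the same; path 3, -27.7 kcal/mol, and path 4, -27.7 kcal/mol, about the same. Does the reaction energy go along with the barrier here? Among the four paths, in every pair that differs in both, the lower barrier in electronic energy above the separated molecules at ωB97M-V/def2-TZVP//B3LYP-D3(BJ)/def2-SVP in the gas phase goes with the lower reaction energy between the separate, relaxed molecules of the two sides; in two further pairs the barrier differs though the reaction energy does not.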